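I start with what is drawn. The reactant is `C/[CH:2]=[CH:3]\[C:6](N)=[CH:7]\C`, a chain of four reacting carbons: C2, C3, C6, C7. C2 sits at one end and carries a methyl group and a hydrogen. C7 sits at the other end and also carries a methyl group and a hydrogen. C3 is an inner carbon with only a hydrogen. C6 is the other inner carbon, and the amino group sits on it. With labels the change is `C/[CH:2]=[CH:3]\[C:6](N)=[CH:7]\C>>C[C@H:2]1[CH:3]=[C:6](N)[C@H:7]1C`.

Now the bonds. The two ends are joined, so a ring of four atoms closes. C7-C2 forms. C6-C7 drops to a single bond. C3-C2 drops to a single bond. C6-C3 rises to a double bond. The product is `C[C@@H]1C(N)=C[C@@H]1C`, with the amino group still on a carbon of the ring's double bond and both methyl groups on the two saturated ring carbons.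

What would one say without any number? The forecaster reasoned that the electrons only redistribute around the four carbons, so it expected no intermediate and no pause on the way. The forecaster argued that a four-membered ring should lie above the open conjugated chain in energy, and it expected a high barrier from that. It thought that the amino lone pair might soften the barrier somewhat. The forecaster reasoned that the twisting methyl-bearing ends would add some cost. From a product above the reactant, the forecaster inferred that the saddle point should look like the ring.

I need conventions before I walk the path. On energies: energies are given in electronic energy at B3LYP-D3(BJ)/def2-SVP in the gas phase, unless something else is named, and a barrier is counted from the minimum at the reactant end of the path. On bonding: the bond orders are of Wiberg's kind, in the IAO basis.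

I watch the two chain ends, C2 and C7, at the start of the stretch. The calculation finds that 1% into the stretch of the path in which the bonds change, the electronic energy at B3LYP-D3(BJ)/def2-SVP in the gas phase stands at 21.6 kcal/mol above the minimum at the reactant end of the path; C7-C2 is 2.63 Å long (bond order 0.11).

Where is the top, and how high is it? The calculation gives a 42.8 kcal/mol barrier in electronic energy above the minimum at the reactant end of the path at B3LYP-D3(BJ)/def2-SVP in the gas phase. Beside it, on the same geometry, stands a 43.9 kcal/mol barrier in electronic energy above the minimum at the reactant end of the path at ωB97M-V/def2-TZVP//B3LYP-D3(BJ)/def2-SVP in the gas phase. On the height: the blind forecast of 40.0 kcal/mol for the barrier in electronic energy above the minimum at the reactant end of the path at B3LYP-D3(BJ)/def2-SVP in the gas phase came out 2.8 kcal/mol too low.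

Where on the stretch does that top sit? By the calculation, the transition state lies at 54% of the stretch of the path in which the bonds change. I also ask how far the new bond has come by then, and the calculation says that C7-C2 reaches half of its change at 51% of that stretch. On the position: the blind forecast that the transition state would be late does not hold: judged by how far the bond changes have come, the transition state is central.

I move past the top and look at the same pair of carbons again, now on the product side. There, 74% into the stretch of the path in which the bonds change, the electronic energy at B3LYP-D3(BJ)/def2-SVP in the gas phase stands at 37.1 kcal/mol above the minimum at the reactant end of the path; C7-C2 is 2.01 Å long (bond order 0.77).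

One question is left: does the path pause anywhere between these points? On the course of the path: the blind forecast that the path would run in one stage holds: along the path the bonds change in one stage.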